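`CC1(N)C[N:3]=[CH:6]1.C[CH:2]=[CH2:5]`

Take the ring of four reacting atoms at the saddle point, N3, C6, C5 and C2, and read it from the drawing: `CC1(N)C[N:3]=[CH:6]1.C[CH:2]=[CH2:5]>>CC1(N)C[N:3]2[CH:6]1[CH2:5][CH:2]2C`. In this step a carbon-carbon bond forms, a carbon-nitrogen bond forms, a carbon-carbon double bond becomes a single bond and a carbon-nitrogen double bond becomes a single bond; the steps of its class, steps that start from two molecules, taken from a public data set and computed anew, all share this pattern of bonds between the same elements. Of a structure only the changing bonds, and which of them have an atom in common, decide on membership; 10 non-hydrogen atoms is the largest member's size. What are the two molecules? The first, `CC1(N)[CH:6]=[N:3]C1`, is a cyclic imine: a four-membered ring of three carbons and N3, with the double bond between N3 and C6. C6 carries one hydrogen and is bonded to the ring carbon that bears a methyl group and an amino group, and N3 has a ring methylene group as its other neighbour. The second, `[CH2:5]=[CH:2]C`, is propene, with its double bond between C2 and C5. C2 carries a methyl group and one hydrogen, and C5 is the methylene end. Which bonds change, then? C6-C5 forms, joining the methylene end to the imine carbon. C2-N3 forms, joining the methyl-bearing carbon to the nitrogen. C2-C5 drops to a single bond, and C6-N3 drops to a single bond. What is new in the product, `C[CH:2]1[CH2:5][CH:6]2[N:3]1CC2(C)N`? You find a second four-membered ring, made of N3, C6, C5 and C2, which shares the C6-N3 bond with the original ring. N3 now bears three carbons, C6 keeps its one hydrogen beside three ring neighbours, C5 is a ring methylene group, and C2 bears the methyl group and one hydrogen. Both barriers count from the separated molecules, at B3LYP-D3(BJ)/def2-SVP, with geometries and harmonic frequencies of that level, as ideal gases at 298.15 K and 1 atm each; in this class two molecules meet at the saddle point. To the electronic barrier are added the changes in zero-point energy and thermal enthalpy and the entropy term, which is minus the temperature times the change in entropy. The electronic barrier of this step, 61.1 kcal/mol, becomes 73.7 kcal/mol in free energy: the correction amounts to +12.6 kcal/mol. +13.0 kcal/mol is the entropy term by itself: where two molecules moved and turned freely, one unit does so at the saddle point, and the rest has become vibration. 82 steps counted for the class: a median correction of +13.4 kcal/mol, four in five between +12.1 kcal/mol and +14.4 kcal/mol; this step's correction lies inside that range. An estimate for a further step of the class: its electronic barrier and 13.4 kcal/mol on top, give or take 1.3 kcal/mol; at least four counted steps in five bear that out. On this step the rule predicts 74.5 kcal/mol, the calculation finds 73.7 kcal/mol, 0.8 kcal/mol away, inside the margin.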